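`C[C@@]1(c2ccccc2)C[C@@H:4]2[C:9](=O)[O:8][C@H:5]1[CH:2]=[CH:1]2`

C5 carries the ring oxygen O8 of a lactone, and it is bonded to the alkene carbon C2 and to a quaternary carbon that bears a methyl and a phenyl group. C4 carries the carbonyl carbon C9, and it is bonded to the alkene carbon C1 and to a methylene group. A six-membered carbocycle forms the core of the bicycle. C9 and O8 link C4 to C5 across that ring. The step as drawn is `C[C@@]1(c2ccccc2)C[C@@H:4]2[C:9](=O)[O:8][C@H:5]1[CH:2]=[CH:1]2>>O=[C:9]=[O:8].C[C@@]1(c2ccccc2)C[CH:4]=[CH:1][CH:2]=[CH:5]1`. The step drawn here, read from left to right, is a retro-Diels-Alder loss of carbon dioxide from the bicyclic adduct of a 2-pyrone and an alkene. C4-C9 and C5-O8 break, and C9 leaves with O8 as carbon dioxide. O8-C9 rises to a double bond. C1-C2 drops to a single bond, while C4-C1 and C2-C5 rise to double bonds. The remaining ring is a conjugated diene, with the methyl and phenyl groups still on the quaternary carbon.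

The forecaster reasoned that the electrons would move in a cycle, so that a single motion should pass through one transition state with no intermediate. The forecaster expected C5-O8 to stretch first because the carbon-oxygen bond should be intrinsically weaker. The carbonyl group should accept electron density as carbon dioxide begins to form, and the incipient allylic position at C5 should be stabilized. C4-C9 should lag and break as the carbon dioxide fragment departs. Loss of carbon dioxide and formation of a conjugated diene should make the step moderately downhill, so the transition state should lie near the middle of the coordinate. The forecaster expected a barrier that would call for heating, on the mistaken premise that the new diene should be only partly conjugated; in the drawn product its two double bonds are fully conjugated with each other.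

Unless something else is named, an energy here is an electronic energy at B3LYP-D3(BJ)/def2-SVP in the gas phase, and a barrier is counted from the minimum at the reactant end of the path. The bond orders are of Wiberg's kind, in the IAO basis. Take C5-O8 and C4-C9 on the climb: at 24% of the stretch of the path in which the bonds change the electronic energy at B3LYP-D3(BJ)/def2-SVP in the gas phase is 22.9 kcal/mol above the minimum at the reactant end of the path, with C4-C9 at 1.57 Å (bond order 0.87), C5-O8 at 1.90 Å (0.63).

Do C5-O8 and C4-C9 change in one motion or one after the other? The blind forecast that C5-O8 would change before C4-C9 along the path holds: along the path C5-O8 changes before C4-C9. C5-O8 reaches half of its change at 39% of the stretch of the path in which the bonds change; C4-C9 reaches half of its change at 60% of that stretch.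

Where does the transition state lie? The transition state comes at 53% of that stretch. The blind forecast that the transition state would be central holds: the two breaking bonds have made 54% of their change in bond order at the transition state, on average: by that measure (under 40% early, over 60% late) it is central; where it lies on the way, in per cent of the stretch, is another measure.

How high does the path climb? The saddle point comes with a barrier in electronic energy above the minimum at the reactant end of the path at ωB97M-V/def2-TZVP//B3LYP-D3(BJ)/def2-SVP in the gas phase that comes to 39.7 kcal/mol. The path's own profile has a barrier in electronic energy above the minimum at the reactant end of the path at B3LYP-D3(BJ)/def2-SVP in the gas phase that comes to 32.7 kcal/mol. The blind forecast of 32.0 kcal/mol for the barrier in electronic energy above the minimum at the reactant end of the path at B3LYP-D3(BJ)/def2-SVP in the gas phase was 0.7 kcal/mol too low, which counts as a hit.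

How many stages does the path run through? The blind forecast that the path would run in one stage holds: the path has a single stage.

For C4-C9 and C5-O8 on the descent, at 96% of the stretch of the path in which the bonds change the electronic energy at B3LYP-D3(BJ)/def2-SVP in the gas phase is 13.5 kcal/mol above the minimum at the reactant end of the path, with C4-C9 at 2.36 Å (bond order 0.09), C5-O8 at 2.46 Å (0.03). The point at 96% of that stretch is not the path's end: its energy stands 22.5 kcal/mol above the minimum at the product end of the path. The step has a -9.0 kcal/mol reaction energy in electronic energy between the minima at the two ends of the path at B3LYP-D3(BJ)/def2-SVP in the gas phase.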